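The structures as drawn, `[c:5]1(N(c2ccc(F)cc2)CCCN2CCC3(N(CN(C3=O)CO)c3ccccc3)CC2)ccc(F)[cH:3][cH:1]1.[CH3:9]>>c1c(N2C3(CCN(CC3)CCCN([C:5]3=CC=C([CH:3][C@H:1]3[CH3:9])F)c3ccc(cc3)F)C(=O)N(C2)CO)cccc1`, place the reacting atom C1 on one of two fluorinated benzene rings of the substrate. C1 bears a hydrogen. Its neighbour C5 bears the nitrogen that also carries the second fluorophenyl ring and a propyl chain, and its other neighbour C3 is bonded to the carbon that bears fluorine. The propyl chain runs to a piperidine nitrogen. The piperidine ring shares a spiro carbon with a five-membered ring that holds a carbonyl group, a nitrogen with a hydroxymethyl group and a nitrogen with a phenyl group. The methyl radical brings C9, with three hydrogens on it.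

The drawing shows an addition of a small carbon radical to a carbon of a six-membered aromatic ring.

One bond forms as drawn, C1-C9, and none breaks. C1-C3 and C5-C1 are aromatic ring bonds in the substrate, and each falls to a single bond in the product as drawn. There C1 carries both the methyl group and its hydrogen, and C3 carries the unpaired electron.

What length does the new bond have at the saddle point, and what do the two ring bonds measure across the three structures? The computation shows C1-C9 measuring 2.20 Å at the saddle point and C1-C9 measuring 1.55 Å at the product end of the path. The first ring bond has C1-C3 at 1.39 Å at the path's start, C1-C3 measuring 1.41 Å at the saddle and C1-C3 measuring 1.50 Å at the product end. The second has a C5-C1 length of 1.40 Å at the reactant end, C5-C1 measuring 1.42 Å in the transition state and C5-C1 measuring 1.51 Å at the path's product end.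

Two energies remain to be asked about. In what comes next, energies are gas-phase electronic energy, counted from the separated molecules, if nothing else is said. Both energies and geometries were produced by a neural network potential, OrbMol v2.

How high is the transition state? The addition of C9 to the ring comes with a barrier of 13.7 kcal/mol. And where does the step finish? The computed answer is a reaction energy of -12.0 kcal/mol, between the separate, relaxed molecules of the two sides. The barrier comes from a single starting conformer. The potential stands in for ωB97M-V/def2-TZVPD. The energy of the separated reactants was raised by four tenths of a kcal/mol, a shift fitted to DFT on steps of this kind.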